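I start with the two drawings. The formyl member is `O=C[c:6]1[nH]cn[cH:9]1` and the hydrogen member is `c1n[cH:9][cH:6][nH]1`. Each is a five-membered ring with two nitrogens. C9 carries H9. C6 is its ring neighbour and is bonded to the nitrogen that bears a hydrogen. The one change sits on C6 itself: a formyl group in one member, a plain hydrogen in the other.

Now the step. C9-H9 breaks. C6-H9 forms. The varied group therefore sits directly on an atom that gains a bond. The formyl product is `O=C[C@@H:6]1[C-:9]=[N+]=CN1`, with C6 bonded to four atoms and C9 left with a formal negative charge. At the saddle point the reacting atoms C6, C9 and H9 make a ring of three.

What would one expect from the structures alone? The forecaster reasoned that the formyl group is conjugated with the ring in the reactant and that this extra stabilisation would be given up as C6 becomes tetrahedral. It reasoned also that H9 would travel with protonic character, so that C6 would have to supply electron density to the new bond. A formyl group was expected to deplete C6 and make it a poorer receiver. The forecaster judged both effects to be minor beside a cost that both members would share.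

I need energies now, and what follows is electronic energy at ωB97M-V/def2-TZVP on geometries from B3LYP-D3(BJ)/def2-SVP in the gas phase wherever nothing else is named, with each barrier counted from the minimum at the reactant end of the path. On the order of the two members, the blind forecast that the hydrogen member would have the lower barrier holds: the barrier in electronic energy above the minimum at the reactant end of the path at ωB97M-V/def2-TZVP//B3LYP-D3(BJ)/def2-SVP in the gas phase for the formyl member, 82.9 kcal/mol, is higher than that for the hydrogen member, 78.4 kcal/mol. As for the size of the difference, the blind forecast of 3.0 kcal/mol for the gap by which the hydrogen member would lie below the other, both barriers taken in electronic energy above the minimum at the reactant end of the path at ωB97M-V/def2-TZVP//B3LYP-D3(BJ)/def2-SVP in the gas phase, came out 1.5 kcal/mol too small, which counts as a hit. In the calculation the barrier in electronic energy above the minimum at the reactant end of the path at ωB97M-V/def2-TZVP//B3LYP-D3(BJ)/def2-SVP in the gas phase of the formyl member lies 4.5 kcal/mol above that of the hydrogen member.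

Next I look at each saddle point. I take the formyl member and its two bonds to H9: C9-H9 at the transition state of the formyl member, 1.42 Å, is longer than C6-H9, 1.24 Å. Then the hydrogen member: C9-H9 at the transition state of the hydrogen member, 1.42 Å, is longer than C6-H9, 1.24 Å. Set side by side, the two members are about the same in the C6-H9 distance, the C9-H9 distance, the charge on H9 and the charge on C9, all at the transition state. On position along the path, the transition state is late in both members.

What about the atom that carries the group? A word on terms: by bond order is meant the Wiberg bond order in the IAO basis, by charge the IAO charge, at B3LYP-D3(BJ)/def2-SVP. For the receiving carbon, the charge on C6 at the transition state of the hydrogen member, -0.13 e, is more negative than that at the transition state of the formyl member, -0.05 e.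

I finish with where the step ends, and the computed result is that the reaction energy in electronic energy between the minima at the two ends of the path at ωB97M-V/def2-TZVP//B3LYP-D3(BJ)/def2-SVP in the gas phase for the hydrogen member, 67.8 kcal/mol, is lower than that for the formyl member, 73.8 kcal/mol.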